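What is the barrier of the step `CC(C)C/[C:8](C)=[S+:5]/[O-:6].N#C[C:2]#[C:3]C#N>>CC(C)C[C@:8]1(C)[S:5][O:6][C:3](C#N)=[C:2]1C#N`, and how many correct numbers can that one word stand for?

C8-C2 and O6-C3 have to be made, two new bonds. C8-S5 drops to a single bond, and C2-C3 drops to a double bond. In the reactants C8 carries a methyl group and an isobutyl group and is doubly bonded to S5, which carries O6. S5 bears a formal positive charge and O6 a formal negative one. C2 and C3 are the two alkyne carbons, each bearing a cyano group. The atoms C8, S5, O6, C3 and C2 close into a ring of five atoms.

As drawn, from left to right, this step is a 1,3-dipolar cycloaddition of a sulfine (a thiocarbonyl oxide) to an alkyne.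

Several things are open at this point. How high does the saddle point lie above the separated molecules? How far does that height move on going from electronic energy to zero-point energy, enthalpy and free energy? What do the treatment of low modes and the standard state do to a free energy? And where does the step end?

What follows is electronic energy at ωB97M-V/def2-TZVP on geometries from B3LYP-D3(BJ)/def2-SVP in the gas phase wherever nothing else is named, with each barrier counted from the separated molecules. For the saddle point of this step, the calculation finds a barrier in electronic energy above the separated molecules at ωB97M-V/def2-TZVP//B3LYP-D3(BJ)/def2-SVP in the gas phase that comes to 16.8 kcal/mol.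

The zero-point energy is the first term to enter, and the saddle point then carries a barrier in electronic energy with zero-point energy above the separated molecules at ωB97M-V/def2-TZVP//B3LYP-D3(BJ)/def2-SVP in the gas phase that comes to 17.4 kcal/mol. Enthalpy is the next kind of energy, with a barrier in enthalpy above the separated molecules at ωB97M-V/def2-TZVP//B3LYP-D3(BJ)/def2-SVP in the gas phase that comes to 16.7 kcal/mol.

How far does the number move once free energy is taken? Here the same saddle point has a barrier in free energy (harmonic, 1 atm) above the separated molecules at ωB97M-V/def2-TZVP//B3LYP-D3(BJ)/def2-SVP in the gas phase that comes to 29.4 kcal/mol. Going from electronic energy to free energy (harmonic, 1 atm) at B3LYP-D3(BJ)/def2-SVP in the gas phase raises the barrier, counted from the separated molecules, by 12.6 kcal/mol. Changing the treatment of the low modes gives a barrier in free energy (low modes after Grimme, 1 atm) above the separated molecules at ωB97M-V/def2-TZVP//B3LYP-D3(BJ)/def2-SVP in the gas phase that comes to 29.7 kcal/mol.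

A free energy for dissolved molecules refers to a standard state, the fixed concentration of every species at which that free energy is quoted. On that standard state the harmonic treatment gives a barrier in free energy (harmonic, 1 M) above the separated molecules at ωB97M-V/def2-TZVP//B3LYP-D3(BJ)/def2-SVP in the gas phase that comes to 27.5 kcal/mol. With the treatment of the low modes, the saddle point stands at a barrier in free energy (low modes after Grimme, 1 M) above the separated molecules at ωB97M-V/def2-TZVP//B3LYP-D3(BJ)/def2-SVP in the gas phase that comes to 27.8 kcal/mol. Going from electronic energy to free energy (low modes after Grimme, 1 M) at B3LYP-D3(BJ)/def2-SVP in the gas phase raises the barrier, counted from the separated molecules, by 11.0 kcal/mol.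

The step leads to the ring `CC(C)C[C@:8]1(C)[S:5][O:6][C:3](C#N)=[C:2]1C#N`. In it C8 is bonded to S5 and C2, O6 is bonded to S5 and C3, and a double bond joins C2 and C3.

The step has a -45.5 kcal/mol reaction energy in electronic energy between the minima at the two ends of the path at ωB97M-V/def2-TZVP//B3LYP-D3(BJ)/def2-SVP in the gas phase.

The calculation also has a -48.0 kcal/mol reaction energy in electronic energy between the minima at the two ends of the path at B3LYP-D3(BJ)/def2-SVP in the gas phase.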